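How high is the barrier of the step `C[C:8]#[N+:7][C-:2](Cl)[C:6](C)=[O:3]>>C[c:8]1[n:7][c:2](Cl)[c:6](C)[o:3]1`, and how far does that number differ from level to level for the same saddle point?

Start with the groups on the reacting atoms. C8 carries a methyl group and is drawn triply bonded to N7, which has a formal positive charge. N7 is joined to C2, which has a formal negative charge and carries the chlorine. C2 is joined to C6, the carbon of an acetyl group, and the oxygen of that carbonyl group is O3. So the two ends of this open chain of five atoms are the atoms that must meet. The new bond is C8-O3, and it closes a five-membered ring of O3, C6, C2, N7 and C8. C6-O3 drops to a single bond. C2-C6 rises to a double bond. C8-N7 is drawn triple on the left and double in the ring. Both formal charges are absent from the product as drawn, and the two methyl groups and the chlorine stay on their carbons. The step drawn here, read from left to right, is a ring closure of a C-acyl nitrile ylide to an oxazole.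

The saddle point and the minima on both sides were optimised at B3LYP-D3(BJ)/def2-SVP in the gas phase. Every other level named below is a single point on those structures. Two questions stand open. What does the closure of the ring cost at the geometry's own level? And what do the other levels give for the same saddle point?

What follows is electronic energy at B3LYP-D3(BJ)/def2-SVP in the gas phase wherever nothing else is named, with each barrier counted from the reactant at its lowest located minimum. The ring closure faces a barrier of 2.5 kcal/mol in electronic energy above the reactant at its lowest located minimum at B3LYP-D3(BJ)/def2-SVP in the gas phase. The next single point in the series assigns the same saddle point a barrier of 2.8 kcal/mol in electronic energy above the reactant at its lowest located minimum at B3LYP-D3(BJ)/def2-TZVP//B3LYP-D3(BJ)/def2-SVP in the gas phase. A change of method brings a barrier of 2.4 kcal/mol in electronic energy above the reactant at its lowest located minimum at ωB97X-D/def2-SVP//B3LYP-D3(BJ)/def2-SVP in the gas phase. Another basis set with that method gives a barrier of 2.6 kcal/mol in electronic energy above the reactant at its lowest located minimum at ωB97X-D/6-311+G(d,p)//B3LYP-D3(BJ)/def2-SVP in the gas phase. The last level in the series gives a barrier of 1.6 kcal/mol in electronic energy above the reactant at its lowest located minimum at ωB97M-V/def2-TZVP//B3LYP-D3(BJ)/def2-SVP in the gas phase.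

Now the reaction energies, in the same order of levels. The step comes with a reaction energy of -42.9 kcal/mol in electronic energy between the separate, relaxed molecules of the two sides at B3LYP-D3(BJ)/def2-SVP in the gas phase. The next single point has a reaction energy of -41.0 kcal/mol in electronic energy between the separate, relaxed molecules of the two sides at B3LYP-D3(BJ)/def2-TZVP//B3LYP-D3(BJ)/def2-SVP in the gas phase. Then comes a reaction energy of -50.2 kcal/mol in electronic energy between the separate, relaxed molecules of the two sides at ωB97X-D/def2-SVP//B3LYP-D3(BJ)/def2-SVP in the gas phase, and after it a reaction energy of -47.8 kcal/mol in electronic energy between the separate, relaxed molecules of the two sides at ωB97X-D/6-311+G(d,p)//B3LYP-D3(BJ)/def2-SVP in the gas phase. The last in the series is a reaction energy of -51.3 kcal/mol in electronic energy between the separate, relaxed molecules of the two sides at ωB97M-V/def2-TZVP//B3LYP-D3(BJ)/def2-SVP in the gas phase.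

How far does each barrier stand from the one at the geometry's own level? Taking the levels in the same order, in electronic energy in the gas phase, the change from B3LYP-D3(BJ)/def2-SVP to B3LYP-D3(BJ)/def2-TZVP//B3LYP-D3(BJ)/def2-SVP moves the barrier, counted from the reactant at its lowest located minimum, by 0.3 kcal/mol, which counts as about the same. Next, in electronic energy in the gas phase, the change from B3LYP-D3(BJ)/def2-SVP to ωB97X-D/def2-SVP//B3LYP-D3(BJ)/def2-SVP moves the barrier, counted from the reactant at its lowest located minimum, by 0.1 kcal/mol, which counts as about the same. Then, in electronic energy in the gas phase, the change from B3LYP-D3(BJ)/def2-SVP to ωB97X-D/6-311+G(d,p)//B3LYP-D3(BJ)/def2-SVP moves the barrier, counted from the reactant at its lowest located minimum, by 0.1 kcal/mol, which counts as about the same. Finally, in electronic energy in the gas phase, the change from B3LYP-D3(BJ)/def2-SVP to ωB97M-V/def2-TZVP//B3LYP-D3(BJ)/def2-SVP moves the barrier, counted from the reactant at its lowest located minimum, by 1.0 kcal/mol, which counts as about the same.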